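`O=[S@:3]1[O:5][CH2:6][CH:7]=[CH:8][C@@H:4]1c1ccccn1>>O=[S:3]=[O:5].c1ccc(/[CH:4]=[CH:8]/[CH:7]=[CH2:6])nc1`

`CC(=O)c1ccc([C@H:4]2[CH:8]=[CH:7][CH2:6][O:5][S@@:3]2=O)cc1>>CC(=O)c1ccc(/[CH:4]=[CH:8]/[CH:7]=[CH2:6])cc1.O=[S:3]=[O:5]`

As drawn, from left to right, either reaction is a retro-hetero-Diels-Alder loss of sulfur dioxide from a sultine to a diene.

The 2-pyridyl member and the 4-acetylphenyl member start from the same six-membered ring, a sultine, and carry the same atom labels. Going round the ring, S3 is bonded to O5, O5 to the methylene carbon C6, C6 to C7, C7 by a double bond to C8, C8 to C4, and C4 back to S3. S3 also carries a doubly bonded oxygen outside the ring, and C4 carries one hydrogen and the aryl group. In both members, C4-S3 breaks and C6-O5 breaks. C8-C7 drops to a single bond, C4-C8 rises to a double bond, C7-C6 rises to a double bond, and O5-S3 rises to a double bond.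

The one group that is changed stands directly on C4, an atom that loses a bond. In the 2-pyridyl member it is a pyridine ring, joined to C4 through the ring carbon next to the ring nitrogen. In the 4-acetylphenyl member it is a benzene ring joined to C4, with an acetyl group on the ring carbon opposite that attachment. Each reaction gives two products: sulfur dioxide, made of S3, O5 and the oxygen already on S3, and an open-chain diene. This diene ends in the methylene carbon C6 and carries the aryl group on C4, with its double bond at C4-C8 drawn trans.

Both members' barriers are counted from the reactant at its lowest located minimum; electronic energy and the level B3LYP-D3(BJ)/def2-SVP apply to every barrier here; which barrier is the lower is said only for gaps over 1.0 kcal/mol; the geometries come from the gas phase for both media. The 2-pyridyl member comes to a barrier of 16.0 kcal/mol in the gas phase, the 4-acetylphenyl member to one of 17.3 kcal/mol, a gap of 1.3 kcal/mol with the 2-pyridyl member as the lower. In a conductor-like polarizable continuum model of acetonitrile the barrier is 16.8 kcal/mol for the 2-pyridyl member and 17.8 kcal/mol for the 4-acetylphenyl member; the gap, 1.0 kcal/mol, is too close to call. The 2-pyridyl member's barrier moves by +0.8 kcal/mol from the gas phase to the conductor-like model of acetonitrile, the 4-acetylphenyl member's by +0.5 kcal/mol; the gap, the 4-acetylphenyl member's barrier less the 2-pyridyl member's, goes from +1.3 kcal/mol to +1.0 kcal/mol: a move of 0.3 kcal/mol. Over 240 counted pairs, made of 221 reactions of this class, the median size of a barrier's move is 0.5 kcal/mol, that of a gap's move 0.3 kcal/mol; 0.7 kcal/mol or less is the move of eight gaps in ten; 117 of the pairs have a gap that is called in the gas phase: in the conductor-like model of acetonitrile the order is kept in 109 of these, turned round in none and too close to call in 8; this pair is one of those counted. Should a further pair of this class come up, the estimate of the gap in the conductor-like model of acetonitrile is the gap in the gas phase, to within 0.7 kcal/mol in eight cases of ten; the barriers themselves move somewhat further: 0.5 kcal/mol in the median against 0.3 kcal/mol, less than twice as far; these numbers leave aside how near the continuum model comes to the truth. This pair's own move of the gap, 0.3 kcal/mol, lies within the 0.7 kcal/mol that covers eight cases of ten; the order of the two is called in the gas phase and too close to call in the conductor-like model of acetonitrile.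

How often such an estimate holds was counted on some computed cases of the class; for further cases it may hold less often.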